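How far, and which way, is the barrier of this step corrected, and what margin do I keep on a further step?

Let us begin with the ring of atoms in which the bonds change, in the step drawn as `N/[CH:1]=[C:6](\O)[CH:2]=O>>N[C@H:1]1[C:2](=O)[C@H:6]1O`: at the saddle point the reacting atoms C1, C2, C6 and H2 make a ring of four atoms. This step is classed by the bonds that change in it: a carbon-carbon bond forms, a carbon-hydrogen bond forms, a carbon-hydrogen bond breaks and a carbon-carbon double bond becomes a single bond; the other members are steps that start from one molecule, taken from a public data set and computed anew, that share this pattern. The class takes in which changing bonds share an atom and leaves out all else in a structure; in size the members go up to 9 non-hydrogen atoms.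

The reactant is an open chain of three carbons. C1 carries the amino group and one hydrogen, and a double bond joins it to C6. C6 carries the hydroxyl group and a single bond to C2. C2 is the aldehyde carbon: it holds a double bond to oxygen and the hydrogen H2. The C2-H2 bond breaks, and the new C6-H2 bond forms. The C2-C1 bond forms between the two ends of the chain, and C6-C1 drops to a single bond. The product is a three-membered carbon ring of C1, C2 and C6, in which C1 bears the amino group and its hydrogen, C2 bears the carbonyl oxygen, and C6 bears the hydroxyl group and the former H2.

In this class one molecule passes through the saddle point; level, geometries and harmonic frequencies: B3LYP-D3(BJ)/def2-SVP, gas phase; both barriers count from the minimum at the reactant end of the path. The energy that vibrations keep at absolute zero, the zero-point energy, differs between starting point and saddle point: that difference is added to the electronic barrier. This step's barrier goes from 97.3 kcal/mol in electronic energy to 93.6 kcal/mol with zero-point energy: by -3.7 kcal/mol. 53 of this class's steps give a median correction of -3.5 kcal/mol; their middle four fifths span -4.1 kcal/mol to -2.7 kcal/mol; the step told here lies inside that range. For a further step of the class: its electronic barrier less 3.5 kcal/mol, margin 0.8 kcal/mol: enough in at least four of five counted steps. Tried on this step: 97.3 kcal/mol with 3.5 kcal/mol taken off comes to 93.8 kcal/mol; the calculation gives 93.6 kcal/mol: 0.2 kcal/mol off, inside the margin.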